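The pentafluorophenyl member is drawn as `C[CH2:1][OH:3].C[C@@H](c1c(F)c(F)c(F)c(F)c1F)[CH:8]=[O:4]>>C[CH:1]=[O:3].C[C@@H](c1c(F)c(F)c(F)c(F)c1F)[CH2:8][OH:4]`, and the (methoxycarbonyl)methyl member as `C[CH2:1][OH:3].COC(=O)C[C@H](C)[CH:8]=[O:4]>>C[CH:1]=[O:3].COC(=O)C[C@H](C)[CH2:8][OH:4]`.

The two reactions shown share their class: either one, taken from left to right as drawn, is an uncatalysed transfer of two hydrogens from an alcohol to a carbonyl group.

Ethanol stands on the left-hand side of both reactions and acetaldehyde on the right-hand side, and in both the alcohol carbon is C1 with O3 on it. Beside ethanol on the left stands an aldehyde whose carbonyl carbon is C8 and whose carbonyl oxygen is O4; on the right that molecule is a primary alcohol, with C8 a methylene carbon carrying a hydroxyl group on O4. The right-hand side has two bonds that the left-hand side lacks: H1-C8 forms, and H3-O4 forms. Two bonds of the left-hand side are gone: H1-C1 breaks, and O3-H3 breaks. C1-O3 rises to a double bond, and C8-O4 drops to a single bond.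

The one group that differs is the substituent on the carbon next to C8. In the pentafluorophenyl member it is a pentafluorophenyl ring, joined through a ring carbon; in the (methoxycarbonyl)methyl member it is a methylene carbon bearing the methyl ester group. On both sides of each reaction the group stands in that place: it is on none of the atoms whose bonds change, and its first atom lies two bonds from C8.

In the solvent model no structure is relaxed again: reactants and products stand as optimised in the gas phase; the reaction energies compared are electronic ones, from the single level B3LYP-D3(BJ)/def2-SVP; one definition serves both members: right-hand side less left-hand side, taken between the separate, relaxed molecules of the two sides; lower means further towards the negative; at 1.0 kcal/mol or less apart, two reaction energies are too close to call.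

The reaction energies in the gas phase are -1.3 kcal/mol (the pentafluorophenyl member) and -3.4 kcal/mol (the (methoxycarbonyl)methyl member), so that the (methoxycarbonyl)methyl member lies 2.1 kcal/mol lower.

Taken in a conductor-like polarizable continuum model of toluene, the reaction energy is -1.5 kcal/mol in the pentafluorophenyl member's case and -2.6 kcal/mol in the (methoxycarbonyl)methyl member's, so that the (methoxycarbonyl)methyl member lies 1.1 kcal/mol lower.

Run the (methoxycarbonyl)methyl member's reaction forwards and the pentafluorophenyl member's backwards, on paper: the energy of that exchange is the (methoxycarbonyl)methyl member's reaction energy less the pentafluorophenyl member's.

The shifts from the gas phase to the conductor-like model of toluene are -0.2 kcal/mol (the pentafluorophenyl member) and +0.8 kcal/mol (the (methoxycarbonyl)methyl member); the difference was -2.1 kcal/mol and becomes -1.1 kcal/mol: a change of 1.0 kcal/mol.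

The count for this class covers 250 pairs built from 224 reactions: 0.3 kcal/mol is the median size of a difference's change, 0.5 kcal/mol that of a reaction energy's shift; in eight pairs out of ten the change is 0.6 kcal/mol or less; ranking is possible in the gas phase for 160 pairs: in the conductor-like model of toluene the ranking comes out the same in 152, opposite in none, too close to call in 8; this pair is one of the pairs counted for the class.

Given a further pair from this class, no correction is applied: the difference in the gas phase is taken over in the conductor-like model of toluene, and eight times out of ten that misses by 0.6 kcal/mol or less; in 152 of the 160 ranked pairs the lower member stays the same; a difference changes by 0.3 kcal/mol in the median, a reaction energy on its own shifts by 0.5 kcal/mol: more, though not twice as much; what is measured is the change of medium, not the error of the continuum model.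

The rule, applied to this pair, misses by 1.0 kcal/mol, outside the 0.6 kcal/mol allowed; the ranking is the same both times: the (methoxycarbonyl)methyl member lies lower in the gas phase and in the conductor-like model of toluene.

How often such an estimate holds was counted on some computed cases of the class; for further cases it may hold less often.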